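The bonds to be made and broken are read off the drawn reaction `C[C:1](=O)[C:9](N)=O.C[C:8]1=[CH:4]C1>>C[C:1](=O)[C@@:8]1(C)C[C@H:4]1[C:9](N)=O`. C8-C1 forms, C4-C9 forms, C9-C1 breaks, and C8-C4 drops to a single bond. On the left, C1 carries a methyl group and a ketone oxygen, C9 carries the amide nitrogen and an oxygen of its own, and the two carbons are joined directly. In the partner `C[C:8]1=[CH:4]C1`, C8 carries a methyl group, C4 carries a hydrogen, and a methylene carbon closes a three-membered ring with them. C8 and C4 are the two ends of the double bond; C1 becomes bonded to C8, and C9 to C4. On the right the three-membered ring remains, with the acetyl group on C8 and the amide group on C4. At the saddle point, C1, C9, C4 and C8 form a ring of four atoms.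

This saddle point and the minima on both sides were optimised at B3LYP-D3(BJ)/def2-SVP in gas phase. Three further levels are single points on those geometries: B3LYP/def2-SVP, M06-2X/def2-TZVP and ωB97M-V/def2-TZVP. The first shares its basis set with the geometry's own level, and the other two share a basis set with each other. How high is the barrier of this step at the geometry's own level, and how far does the number differ at each of the others? Energies are given in electronic energy at B3LYP-D3(BJ)/def2-SVP in the gas phase, unless something else is named, and a barrier is counted from the separated molecules.

The shifts come first, one level at a time. Set against B3LYP-D3(BJ)/def2-SVP, B3LYP/def2-SVP//B3LYP-D3(BJ)/def2-SVP raises the barrier, counted from the separated molecules, by 8.4 kcal/mol, both in electronic energy in the gas phase. The pair that shares a basis set comes next, and set against B3LYP-D3(BJ)/def2-SVP, M06-2X/def2-TZVP//B3LYP-D3(BJ)/def2-SVP raises the barrier, counted from the separated molecules, by 4.9 kcal/mol, both in electronic energy in the gas phase. For the other member of that pair, set against B3LYP-D3(BJ)/def2-SVP, ωB97M-V/def2-TZVP//B3LYP-D3(BJ)/def2-SVP raises the barrier, counted from the separated molecules, by 4.0 kcal/mol, both in electronic energy in the gas phase.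

Now the barriers themselves, in the same order of levels. The step has a 44.3 kcal/mol barrier in electronic energy above the separated molecules at B3LYP-D3(BJ)/def2-SVP in the gas phase. The single point that shares its basis set gives a 52.7 kcal/mol barrier in electronic energy above the separated molecules at B3LYP/def2-SVP//B3LYP-D3(BJ)/def2-SVP in the gas phase. The first of the pair gives a 49.2 kcal/mol barrier in electronic energy above the separated molecules at M06-2X/def2-TZVP//B3LYP-D3(BJ)/def2-SVP in the gas phase, and the second gives a 48.3 kcal/mol barrier in electronic energy above the separated molecules at ωB97M-V/def2-TZVP//B3LYP-D3(BJ)/def2-SVP in the gas phase.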